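One group separates the two structures on our board, a cyano group on the aryl ring. We start from the phenyl member, `N#CC1(C#N)CN1c1ccccc1`, and place a cyano group meta to the ring nitrogen substituent, which gives the 3-cyanophenyl member, `N#Cc1cccc(N2CC2(C#N)C#N)c1`. Each molecule carries a three-membered ring of one nitrogen and two carbons, with two cyano groups on one of those carbons.

Now we open the ring. The phenyl member goes as `N#C[C:7]1(C#N)[CH2:1][N:9]1c1ccccc1>>N#C[C-:7](C#N)[N+:9](c1ccccc1)=[CH2:1]`, and the 3-cyanophenyl member goes as `N#Cc1cccc([N:9]2[CH2:1][C:7]2(C#N)C#N)c1>>N#Cc1cccc([N+:9](=[CH2:1])[C-:7](C#N)C#N)c1`. In each, C7-C1 breaks and N9-C1 rises to a double bond. The aryl ring hangs on N9, and the new group stands meta to the ring carbon that bears N9. It sits on no atom that gains or loses a bond, and on no neighbour of such an atom: it is further off.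

That leaves us with three questions. What does this distant group do to the barrier? What does it do to the breaking bond at the saddle point? And what does it do to the energy at which the step ends?

We need a convention for the energies: unless something else is named, an energy here is an electronic energy at ωB97M-V/def2-TZVP on geometries from B3LYP-D3(BJ)/def2-SVP in the gas phase, and a barrier is counted from the reactant at its lowest located minimum. For the barrier of this ring opening, going from the 3-cyanophenyl member to the phenyl member lowers the barrier in electronic energy above the reactant at its lowest located minimum at ωB97M-V/def2-TZVP//B3LYP-D3(BJ)/def2-SVP in the gas phase by 1.1 kcal/mol, from 33.4 kcal/mol to 32.3 kcal/mol.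

Next we look at the saddle point of each member, and bond orders enter here: the bond orders are of Wiberg's kind, in the IAO basis, at B3LYP-D3(BJ)/def2-SVP. The bond to ask about is C7-C1, the one that breaks. How long is it at the saddle point, and what share of its change in bond order has it made? The two members are about the same in the C7-C1 distance and the share of its change in bond order that C7-C1 has made, all at the transition state.

Where does each saddle point lie between the two ends of its step? In the calculation, the transition state is central in both members.

The step ends at the open form drawn on the right of each reaction, and we compare those end points next. The reaction energy in electronic energy between the separate, relaxed molecules of the two sides at ωB97M-V/def2-TZVP//B3LYP-D3(BJ)/def2-SVP in the gas phase for the 3-cyanophenyl member, 8.4 kcal/mol, is higher than that for the phenyl member, 6.5 kcal/mol.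

We look once more at the two barriers: the barrier in electronic energy above the reactant at its lowest located minimum at B3LYP-D3(BJ)/def2-SVP in the gas phase for the 3-cyanophenyl member, 25.2 kcal/mol, and that for the phenyl member, 24.3 kcal/mol, are about the same.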